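The forecaster thought of a ketene meeting an aldehyde carbonyl, and it reasoned that the pair would close to a four-membered lactone. Who is who has to be fixed now: partner A is `C[CH:1]=[C:3]=O`, which bears C1 and C3, and partner B is `COC(C[CH:8]=[O:6])OC`, which bears O6 and C8. As drawn, C1-C8 and C3-O6 are the new bonds, while C1-C3 drops to a single bond and C8-O6 drops to a single bond as well. The forecaster reasoned that C3 would be the electrophilic site and that its empty orbital would lie low. It expected the lone pair of O6 to attack C3 as the main interaction. C1 should act as the nucleophilic terminus, and C8 should turn strongly electrophilic only once O6 had committed to C3. The forecaster concluded that C3-O6 should be the shorter of the two distances at the transition state, and it guessed a value for each. The forecaster judged that the transition state would be central because the oxygen-carbon bond would be advanced while the ring stayed unfinished. The forecaster argued that no Lewis acid or solvent would be there to stabilise zwitterionic character. It guessed a barrier from that and from the different timing of the two new bonds.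

Each of those expectations needs its own number. Does a single saddle point connect the two sides? The optimised structure has a single imaginary frequency of 360i cm-1, and the path runs in one stage. What length marks a finished bond here? The path closes on a C1-C8 distance of 1.54 Å at the product end of the path and a C3-O6 distance of 1.37 Å. How long is the carbon-carbon contact at the saddle point? The calculation finds a C1-C8 distance of 2.44 Å at the transition state. Concerning that contact, the forecast of 2.20 Å for C1-C8 is 0.24 Å shorter than the calculated value. And how long is the contact between C3 and O6? The same structure has a C3-O6 distance of 1.66 Å. The forecast of 1.85 Å for C3-O6 is 0.19 Å longer than the calculated value.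

How much bond stands at those distances? Here bond orders are Wiberg bond orders in the IAO basis and charges are IAO charges, at B3LYP-D3(BJ)/def2-SVP. The new contacts carry a bond order of 0.31 for C1-C8 at the transition state and a bond order of 0.56 for C3-O6. Beside these stand a bond order of 1.37 for C1-C3 and a bond order of 1.41 for C8-O6. How far has each forming bond travelled from its start? C1-C8 stands at 32% of its change in bond order, and C3-O6 stands at 53% of its change in bond order. The two forming bonds have made 42% of their change in bond order on average, with a synchronicity of 0.74 at the transition state. On the matter of position, the blind forecast that the transition state would be central holds: the saddle point is central.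

What does the motion across the saddle point consist of? Of the stretching of the two forming bonds in the imaginary mode, C1-C8 makes up 27%, and of the stretching of the two forming bonds in the imaginary mode, C3-O6 makes up 73%. Which frontier pairing has the narrower gap? The gap from the HOMO of partner A to the LUMO of partner B at B3LYP-D3(BJ)/def2-SVP, 5.5 eV, is smaller than the gap from the HOMO of partner B to the LUMO of partner A at B3LYP-D3(BJ)/def2-SVP, 5.9 eV. Does charge cross between the partners? Partner A has taken up 0.09 e of charge at the transition state, and partner B has given up 0.09 e of charge at the transition state. What happens at the atoms of the aldehyde carbonyl? The calculation sets a charge of 0.28 e on C8 at the reactant end of the path beside a charge of 0.21 e on C8 at the transition state. Next to these stand a charge of -0.37 e on O6 at the reactant end of the path and a charge of -0.33 e on O6 at the transition state.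

What remains is the cost. For the energies that come now, the level is ωB97M-V/def2-TZVP//B3LYP-D3(BJ)/def2-SVP in the gas phase and the energies are given in electronic energy, unless something else is named; a barrier is counted from the separated molecules. How much does each partner pay to reach its transition-state shape? The electronic distortion energy of partner A at B3LYP-D3(BJ)/def2-SVP in the gas phase, 23.6 kcal/mol, is larger than that of partner B, 7.5 kcal/mol. What does their contact return? The calculation has an electronic interaction energy of -13.3 kcal/mol between the two distorted partners at the transition state at B3LYP-D3(BJ)/def2-SVP in the gas phase. The 23.6 kcal/mol of electronic energy to distort partner A, the 7.5 kcal/mol of electronic energy to distort partner B and the electronic interaction energy of -13.3 kcal/mol between them add up to the barrier of 17.8 kcal/mol in electronic energy above the separated molecules at B3LYP-D3(BJ)/def2-SVP in the gas phase. Does a continuum medium move that barrier? Going from the gas phase to a conductor-like polarizable continuum model of acetonitrile at B3LYP-D3(BJ)/def2-SVP, in electronic energy, moves the barrier, counted from the separated molecules, by 0.9 kcal/mol, which counts as about the same. A second model gives a further answer: going from the gas phase to the SMD (solvation model based on density) continuum model of acetonitrile at B3LYP-D3(BJ)/def2-SVP, in electronic energy, lowers the barrier, counted from the separated molecules, by 1.5 kcal/mol. For the other solvent, going from the gas phase to the SMD (solvation model based on density) continuum model of toluene at B3LYP-D3(BJ)/def2-SVP, in electronic energy, moves the barrier, counted from the separated molecules, by 0.5 kcal/mol, which counts as about the same. What does the whole step release? The calculation closes the step with a -36.5 kcal/mol reaction energy in electronic energy between the separate, relaxed molecules of the two sides at ωB97M-V/def2-TZVP//B3LYP-D3(BJ)/def2-SVP in the gas phase. How far does the height depend on the functional? On the geometries optimised at B3LYP-D3(BJ)/def2-SVP, the saddle point's and those of the minima on both sides, the barrier in electronic energy above the separated molecules in the gas phase comes to 17.8 kcal/mol at B3LYP-D3(BJ)/def2-SVP, 22.2 kcal/mol at B3LYP/6-31G(d), 16.7 kcal/mol at B3LYP-D3(BJ)/6-31G(d), 15.7 kcal/mol at PBE0-D3(BJ)/def2-SVP and 23.2 kcal/mol at ωB97M-V/def2-TZVP. The blind forecast of 30.0 kcal/mol for the barrier in electronic energy above the separated molecules at ωB97M-V/def2-TZVP//B3LYP-D3(BJ)/def2-SVP in the gas phase lies 6.8 kcal/mol over the calculated value.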